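`Cn1c2ccc(O)cc2c[c:3]1[C:1](=[O:4])[N:6]([c:2]1ccccc1)[CH3:5]`

A: An indole carries everything here: a benzene ring fused to a pyrrole ring, with a hydroxyl group on the benzene ring and a methyl group on the ring nitrogen. Its carbon C3, beside that nitrogen, bears the carbonyl carbon C1, and C1 is bonded to O4 and to N6, which holds methyl C5 and a phenyl ring through C2.

B: Here is the drawing: `Cn1c2ccc(O)cc2c[c:3]1[C:1](=[O:4])[N:6]([c:2]1ccccc1)[CH3:5]` The bond that moves joins C1 to N6.

A: The step is a turn around the carbon-nitrogen bond in an N-aryl amide.

B: Two stages follow, a blind forecast and then the calculation. The source of both energies and geometries is a neural network potential, OrbMol v2.

A: Begin with the forecast. The forecaster had the structures, the kind of step and a remark on the starting form, and no number.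

B: The forecaster placed methyl C5 beside O4 at the start, with the phenyl ring opposite the oxygen, turned out of the amide plane and stacked loosely against the electron-rich indole, and judged this the favoured arrangement. It reasoned that the end form, with C2 beside O4, brought back repulsion between the phenyl π cloud and the oxygen lone pairs and added a methyl contact near C3, though the twisted ring and the methyl on the indole nitrogen kept that penalty modest. It took the barrier to lie well below that of a simple dialkyl amide, as the nitrogen lone pair was drawn partly toward the phenyl ring and the indole competed in donating to the carbonyl. It added that the crowded ground state shed strain on twisting. It also counted on the isolated molecule having nothing around it to stabilise the polar form. At the transition state it pictured N6 pyramidalising, its lone pair leaving the carbonyl, and C1-N6 stretching toward a single bond.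

A: Turn to the calculation. The side of O4 is held by C5 in the form it leaves and by C2 in the form it reaches.

B: The dihedral angle O4-C1-N6-C5 goes from about 5° through 69° in the transition state to about 155°. The dihedral angle O4-C1-N6-C2 reads -70° at the transition state, against about -160° in the form it leaves and about -10° in the form it reaches.

A: At the saddle point C5 and C2 straddle the carbonyl plane and lean toward O4.

B: At the transition state C1-N6 measures 1.45 Å; it is 1.37 Å in the form it leaves and 1.38 Å in the form it reaches. In the form it leaves the angle sum at N6 is 358°, at the saddle point about 345°, in the form it reaches 358°.

A: In the form it leaves C1-O4 is 1.22 Å, at the saddle point 1.21 Å, in the form it reaches 1.22 Å. C1-C3 comes to 1.46 Å in the transition structure, against 1.49 Å in the form it leaves and 1.49 Å in the form it reaches.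

B: C1-C3 turns as well on the way. A turn about N6-C2 comes with the motion.

A: Only one of the two ways over the top was calculated.

B: A word on where the values come from. OrbMol v2 approximates ωB97M-V with def2-TZVPD.

A: On to the energies. Gas-phase electronic energy is meant, measured from the first minimum.

B: The profile opens with a climb of 11.3 kcal/mol to the saddle point. One initial conformer lies behind the barrier.

A: Counted from the start, the final form is 3.8 kcal/mol higher. Turned around, the profile gives a barrier of 7.5 kcal/mol for the way back.

B: Now the verdicts. The guess for the barrier, 13.5 kcal/mol, came out 2.2 kcal/mol too high. On the end minus the start the forecaster gave 2.0 kcal/mol, which is 1.8 kcal/mol too low.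

A: For the axis at the saddle point the guess, 1.45 Å, equals what was computed.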